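Look first at what sits around the reacting atoms in `[H]/N=[C:4](\[NH2:9])[C:3](C)(C)[C:1](C)=O`. C3 is a quaternary carbon: it carries two methyl groups, the acetyl carbon C1 and the amidine carbon C4. C1 bears a methyl group and a carbonyl oxygen. C4 carries an imine nitrogen and the amino nitrogen N9.

What has to change? Compare the reactant with the products `C[C:3](C)=[C:4]=N` and `C[C:1](=O)[NH2:9]`. C1-N9 forms. C3-C1 breaks, and C4-N9 breaks. C3-C4 rises to a double bond. The reacting atoms C1, C3, C4 and N9 form a ring of four atoms at the transition state.

What would you expect from the drawing alone? The forecaster reasoned that the lone pair on N9 is nucleophilic and that the carbonyl carbon C1 is electrophilic. It expected the attack of N9 on C1 to be the easy part, helped by the two methyl groups on C3, which should press N9 toward C1. The forecaster thought that cleavage would be the hard part, with N9 bridging two carbons like an ammonium centre. The new bond to nitrogen should then be largely made at the top, and the old one should be stretched but not broken. The forecaster argued that the old bond has partial double-bond character, which it expected to be given up gradually. For the barrier, the forecaster pictured a costly four-membered array with charge separation, and it expected the lost amidine conjugation and the new cumulene to add to the cost.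

The saddle point and the energies are the RGD1 data set's: electronic energies at B3LYP-D3/TZVP in the gas phase, each side as the set optimised it, each molecule on its own. The set assigned the saddle point to this reaction with a trained classifier and reports no path followed from it at a DFT level. Bond orders (Wiberg, IAO basis) and IAO charges are ours, at B3LYP-D3(BJ)/def2-SVP on the set's geometries.

How long are the three bonds at the top? The optimised structure has 1.57 Å for C1-N9 and 2.47 Å for C3-C1 and 1.55 Å for C4-N9 at the transition state. On the new bond to nitrogen, the forecast of 1.55 Å for C1-N9 was 0.02 Å too short, which counts as a hit. For the old one: the forecast of 1.75 Å for C4-N9 was 0.20 Å too long.

How far has each bond come? C3-C1 has made 78% of its change in bond order. The forecast that C1-N9 would be further along than C4-N9 at the transition state holds: at the transition state, C4-N9 is less advanced than C1-N9; by the shares of their change, 63% for C1-N9 and 32% for C4-N9. Set the two breaking bonds side by side: the bond order of C4-N9 at the transition state, 0.80, is larger than that of C3-C1, 0.21. Across the set, the three forming and breaking bonds have made 58% of their change in bond order on average at the transition state, and the saddle point is central.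

How high is the climb? The calculation finds a barrier above the reactant that comes to 62.0 kcal/mol. The blind forecast of 54.0 kcal/mol for the barrier was 8.0 kcal/mol too low. The two sides differ by a 20.0 kcal/mol reaction energy. That leaves, for the way back, a 41.9 kcal/mol reverse barrier above the separate products.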